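`CCC/[CH:3]=[CH:2]\[CH2:4][O:7][C:6]#[N:8]>>CCC[C@H:3]([CH:2]=[CH2:4])[N:8]=[C:6]=[O:7]`

`CC(C)O/[CH:3]=[CH:2]\[CH2:4][O:7][C:6]#[N:8]>>CC(C)O[C@@H:3]([CH:2]=[CH2:4])[N:8]=[C:6]=[O:7]`

Read from left to right, both reactions drawn here are of one class: each is a [3,3]-sigmatropic rearrangement of an allylic cyanate or thiocyanate to an isocyanate or isothiocyanate.

One group separates these two structures: the propyl member has a propyl group on C3, and the isopropoxy member has an isopropoxy group on C3, joined to it through its own oxygen atom. The remaining atoms are alike. Each starting molecule is an allylic cyanate: C3 is double-bonded to C2, C2 is joined to the methylene carbon C4, C4 carries O7, and O7 carries the cyano carbon C6, which is triple-bonded to N8. In both reactions the new bond N8-C3 forms and O7-C4 breaks. In the same step, C2-C3 drops to a single bond, C4-C2 rises to a double bond, C6-O7 rises to a double bond, and N8-C6 drops to a double bond. The reacting atoms form a ring of six atoms at the transition state. C3 is the atom that gains the new bond to nitrogen, so the changed group sits directly on a reacting atom. Each product is an isocyanate: N8 stands on C3, and C6 is double-bonded to both N8 and O7. C3 also carries a hydrogen, the changed group and a vinyl group made of C2 and C4.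

Each structure is the one optimised at B3LYP-D3(BJ)/def2-SVP, whatever the level of its energy; either member's barrier starts from the reactant at its lowest located minimum; at 1.0 kcal/mol or less a gap counts as too close to call; the barriers are given in electronic energy, in the gas phase.

The propyl member's barrier stands at 21.2 kcal/mol and the isopropoxy member's at 15.5 kcal/mol at M06-2X/def2-TZVP: the isopropoxy member has the lower barrier, by 5.7 kcal/mol.

The propyl member comes to a barrier of 18.8 kcal/mol at ωB97M-V/def2-TZVP, the isopropoxy member to one of 13.1 kcal/mol; between the two lies a gap of 5.7 kcal/mol, the isopropoxy member being the lower.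

Going from M06-2X/def2-TZVP to ωB97M-V/def2-TZVP, the barrier of the propyl member moves by -2.4 kcal/mol, that of the isopropoxy member by -2.4 kcal/mol; the gap, the isopropoxy member's barrier less the propyl member's, stays at -5.7 kcal/mol: unchanged to the tenth.

Taking the counted pairs of the class together, 209 pairs of 152 reactions, 2.4 kcal/mol is the median size of a barrier's move and 0.2 kcal/mol that of a gap's; eight of ten gaps move by 0.3 kcal/mol or less; 141 of the pairs have a gap that is called at M06-2X/def2-TZVP: at ωB97M-V/def2-TZVP the order is kept in 136 of these, turned round in none and too close to call in 5; this pair is one of those counted.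

Should a further pair of this class come up, the estimate of the gap at ωB97M-V/def2-TZVP is the gap at M06-2X/def2-TZVP, to within 0.3 kcal/mol in eight cases of ten; a single barrier is another matter: its median move, 2.4 kcal/mol, is at least twice the gap's, 0.2 kcal/mol; these numbers are on the change of level alone, not on how true either level is.

For this pair the gap's move is 0.0 kcal/mol: within the 0.3 kcal/mol that covers eight cases of ten; the pair's order holds: the isopropoxy member has the lower barrier at M06-2X/def2-TZVP and at ωB97M-V/def2-TZVP.

How often such an estimate holds was counted on some computed cases of the class; for further cases it may hold less often.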